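`COC(=O)[C:8]1=[C:7](C)[CH2:9][S@@:4](=O)[O:2][CH2:5]1>>COC(=O)[C:8]([C:7](C)=[CH2:9])=[CH2:5].O=[S:4]=[O:2]`

`C[C:7]1=[C:8](c2ccc(C#N)cc2)[CH2:5][O:2][S@:4](=O)[CH2:9]1>>C[C:7]([C:8](c1ccc(C#N)cc1)=[CH2:5])=[CH2:9].O=[S:4]=[O:2]`

The two reactions shown share their class: either one, taken from left to right as drawn, is a retro-hetero-Diels-Alder loss of sulfur dioxide from a sultine to a diene.

The methoxycarbonyl member and the 4-cyanophenyl member differ in one group, the one on C8: a methoxycarbonyl group on the one, a 4-cyanophenyl group on the other. On the left-hand side of each reaction stands a six-membered ring, closed through C8, C7, C9, S4, O2 and C5. On the right-hand side stand two molecules: an open-chain diene with the carbon skeleton C5, C8, C7, C9, and sulfur dioxide, which holds S4 and O2. The same bonds change in both members. C9-S4 breaks and C5-O2 breaks, so the ring is gone and the sulfur dioxide stands apart from the carbon chain. C9-C7 rises to a double bond, C8-C5 rises to a double bond, O2-S4 rises to a double bond, and C7-C8 drops to a single bond. The varied group sits on C8 on both sides, and C8 is itself an atom whose bonds change: a ring atom on the left-hand side, an inner carbon of the diene on the right-hand side. In the methoxycarbonyl member the group's carbonyl carbon is bonded directly to C8. In the 4-cyanophenyl member a ring carbon of the phenyl group is bonded to C8, and the cyano group stands para to that bond, further off from the atoms whose bonds change.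

Neither the kind of energy nor the medium changes: each number is an electronic reaction energy in the gas phase; both reaction energies are defined alike: the difference between the separate, relaxed molecules of the two sides, with the left-hand side subtracted; the four numbers rest on the structures optimised at B3LYP-D3(BJ)/def2-SVP; lower means more negative or less positive, and a lower member is named only where the two differ by more than 1.0 kcal/mol.

The reaction energies at B3LYP-D3(BJ)/def2-SVP are 16.9 kcal/mol (the methoxycarbonyl member) and 16.3 kcal/mol (the 4-cyanophenyl member): a difference of 0.6 kcal/mol, too close to call.

At B3LYP-D3(BJ)/def2-TZVP the methoxycarbonyl member shows a reaction energy of 6.8 kcal/mol, the 4-cyanophenyl member one of 5.7 kcal/mol: a difference of 1.1 kcal/mol, and the 4-cyanophenyl member lies lower.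

Subtracting the methoxycarbonyl member's reaction energy from the 4-cyanophenyl member's gives the energy of a formal exchange: the 4-cyanophenyl member's reaction forwards, the methoxycarbonyl member's backwards.

As the level changes, the methoxycarbonyl member's reaction energy shifts by -10.1 kcal/mol, the 4-cyanophenyl member's by -10.6 kcal/mol; that takes the difference from -0.6 kcal/mol to -1.1 kcal/mol: a change of 0.5 kcal/mol.

For this class the count runs over 306 pairs, which draw on 266 reactions: this change of level shifts a reaction energy by 10.7 kcal/mol and the difference within a pair by 0.3 kcal/mol, median sizes; in eight pairs out of ten the difference changes by at most 0.9 kcal/mol; 159 pairs can be ranked at B3LYP-D3(BJ)/def2-SVP, and at B3LYP-D3(BJ)/def2-TZVP the ranking is unchanged in 130, reversed in none and lost, as too close, in 29; this pair was itself counted for the class.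

For one more pair from the class, no correction is applied: the difference at B3LYP-D3(BJ)/def2-SVP is taken over at B3LYP-D3(BJ)/def2-TZVP, and eight times out of ten that misses by 0.9 kcal/mol or less; in 130 of the 159 ranked pairs the lower member stays the same; one reaction energy alone shifts by 10.7 kcal/mol in the median, at least double the 0.3 kcal/mol of a difference; what is measured is the change of level, not the error of either level.

For this pair the rule is off by 0.5 kcal/mol, a miss within the 0.9 kcal/mol that covers eight pairs in ten; the call is too close at B3LYP-D3(BJ)/def2-SVP; at B3LYP-D3(BJ)/def2-TZVP the lower reaction energy belongs to the 4-cyanophenyl member.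

How often such an estimate holds was counted on some computed cases of the class; for further cases it may hold less often.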